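In `O=C1CC[CH:6]=[C:5]1Br`, C5 bears a bromine atom and is bonded to the ketone carbon, and C6, its partner in the double bond, bears one hydrogen and a methylene group. In `N#Cc1ccc([C:2](=[O:8])[O:10][OH:1])cc1`, O1 carries H1 and is bonded to O10, and O10 is bonded to C2, which also bears the carbonyl oxygen O8 and a benzene ring with a cyano group.

The step as drawn is `O=C1CC[CH:6]=[C:5]1Br.N#Cc1ccc([C:2](=[O:8])[O:10][OH:1])cc1>>O=C1CC[C@@H:6]2[C@@:5]1(Br)[O:1]2.N#Cc1ccc([C:2]([OH:8])=[O:10])cc1`. The step drawn here, read from left to right, is an epoxidation of an alkene by a peracid (the Prilezhaev reaction). C6-O1, C5-O1 and H1-O8 form, while O1-H1 and O1-O10 break.

What would one expect from these structures? The forecaster reasoned that all these changes would belong to one transition state and that the path would run in one stage. It argued that the ketone carbonyl and the bromine would drain electron density from the double bond. The cyano group should help the peracid only in part. The barrier should therefore stand above that of a simple alkyl-substituted alkene. The forecaster expected C6-O1 to run ahead of C5-O1. It reasoned, mistakenly, that C6 would carry the larger share of the pi density; as the enone's beta carbon, C6 is the electron-poor end of the double bond. Bonding at C6 should also leave positive character on C5, where the bromine lone pairs could spread it. The forecaster concluded that the transition state should be central, since the oxygen would have to come close to so poor an alkene.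

The setting, unless another is named: electronic energy, B3LYP-D3(BJ)/def2-SVP, the gas phase, with a barrier measured from the complex of the two partners. Charges are IAO charges and bond orders are Wiberg bond orders in the IAO basis.

How far does O1 stand from C6 and C5 at the start of the stretch? 1% into the stretch of the path in which the bonds change, the electronic energy at B3LYP-D3(BJ)/def2-SVP in the gas phase stands at 13.9 kcal/mol above the complex of the two partners; C6-O1 is 2.29 Å long (bond order 0.06), C5-O1 is 2.56 Å long (0.04), H1-O8 is 1.70 Å long (0.11), O1-H1 is 1.00 Å long (0.74), O1-O10 is 1.47 Å long (0.92).

Where does the transition state lie? The transition state is reached at 35% of the stretch of the path in which the bonds change. The blind forecast that the transition state would be central does not hold: early or late is judged here by the bond orders: on average the several forming and breaking bonds have come 27% of their way at the transition state (early under 40%, late over 60%), which makes it early; the place on the way, in per cent of the stretch, is a second measure.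

How high does the energy stand at that transition state? The calculation finds a 34.4 kcal/mol barrier in electronic energy above the complex of the two partners at ωB97M-V/def2-TZVP//B3LYP-D3(BJ)/def2-SVP in the gas phase, set beside a 25.2 kcal/mol barrier in electronic energy above the complex of the two partners at B3LYP-D3(BJ)/def2-SVP in the gas phase. The blind forecast of 21.0 kcal/mol for the barrier in electronic energy above the complex of the two partners at B3LYP-D3(BJ)/def2-SVP in the gas phase was 4.2 kcal/mol too low.

Does the path break into stages? The blind forecast that the path would run in one stage holds: along the path the bonds change in one stage.

Which of the two carbons takes O1 sooner? The forecast that C6-O1 would change before C5-O1 along the path holds: along the path C6-O1 changes before C5-O1. C6-O1 has made half of its change by 37% of the stretch of the path in which the bonds change, and C5-O1 has made half of its change by 73% of that stretch.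

How does O1-O10 keep pace with C6-O1? Along the path O1-O10 and C6-O1 change together.

And what of H1? Along the path H1-O8 and O1-H1 change together, and along the path O1-O10 changes before H1-O8.

How far have H1 and C5 come near the far side of the stretch? 96% into the stretch of the path in which the bonds change, the electronic energy at B3LYP-D3(BJ)/def2-SVP in the gas phase stands at 16.0 kcal/mol below the complex of the two partners; C6-O1 is 1.41 Å long (bond order 0.93), C5-O1 is 1.76 Å long (0.71), H1-O8 is 1.00 Å long (0.71), O1-H1 is 1.62 Å long (0.15), O1-O10 is 2.33 Å long (0.03).

The point at 96% of that stretch is not the path's end: its energy stands 29.3 kcal/mol above the minimum at the product end of the path. The step has a reaction energy of -45.3 kcal/mol in electronic energy between the minima at the two ends of the path at B3LYP-D3(BJ)/def2-SVP in the gas phase.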